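`COC(=O)[c:5]1c(=O)o[cH:3][cH:8][cH:1]1.c1cc([CH:6]=[CH2:4])cs1`

Question: which bonds change when a vinylthiophene meets a pyrone that carries an ester group, and how high is the barrier of that step in each setting of the calculation?

C5 of the pyrone carries the methyl ester group and stands next to the lactone carbonyl carbon, while C3 is bonded to the ring oxygen; C6 of the alkene carries the thiophene ring, and C4 is its methylene end. The reaction, with these labels, is `COC(=O)[c:5]1c(=O)o[cH:3][cH:8][cH:1]1.c1cc([CH:6]=[CH2:4])cs1>>COC(=O)[C@:5]12C(=O)O[C@H:3]([CH:8]=[CH:1]1)[C@@H:6](c1ccsc1)[CH2:4]2`. In the six-membered pyrone ring, C5, C1, C8 and C3 make a chain of four carbons, a diene with C5 and C3 as its ends. The product has C5 bonded to C4 and C3 bonded to C6, so the alkene has bridged the two ends of the diene. Two bonds form, C5-C4 and C3-C6. C1-C8 rises to a double bond, and C5-C1, C8-C3 and C4-C6 drop to single bonds. C5 and C3 are now bridgeheads, linked by three two-atom bridges: C1 and C8, C4 and C6, and the lactone carbonyl carbon with the ring oxygen. The ester group and the thiophene ring take no part in these bond changes. What remains is the height of the barrier for this one step.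

No structure was relaxed in a solvent: each number there rests on single points at the gas-phase geometries and is set against the gas phase; energies are electronic, at B3LYP-D3(BJ)/def2-SVP, the barrier counted from the complex of the two partners; 0.5 kcal/mol or less counts as about the same. The calculation finds a barrier of 25.6 kcal/mol in the gas phase for this step. In acetonitrile the conductor-like model lowers the barrier by 0.2 kcal/mol and SMD lowers it by 0.6 kcal/mol: the first counts as about the same as in the gas phase. C5 carries the ester group at one new bond, and C6 carries the thiophene ring at the other. In toluene the conductor-like model lowers the barrier by 0.1 kcal/mol and SMD lowers it by 0.3 kcal/mol: both count as about the same as in the gas phase. The ring oxygen of the pyrone stands on C3, one of the two carbons that take a new bond. Between the two solvents in the conductor-like model the barrier differs by 0.1 kcal/mol, which counts as about the same. The charges are IAO charges. The labelled atoms as drawn are the diene carbons C5, C1, C8 and C3 and the alkene carbons C4 and C6; at them C5-C4 and C3-C6 form, C1-C8 rises to a double bond, and C5-C1, C8-C3 and C4-C6 drop to single bonds. The labelled atoms bear about as much charge, whatever its sign, at the transition state as at the reactant end of the path. Of every 100 steps computed alike whose labelled atoms bear about as much charge, signs aside, at the transition state, acetonitrile in the conductor-like model lowers the barrier in 47, leaves it about the same in 35 and raises it in 18: this step is one of the 35 with about the same barrier; in SMD acetonitrile lowers this step's barrier.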